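A: The forecaster saw the two drawn structures, `[H]/N=N\NN(C)C(=C)N` going to `C=C(N)N([NH-])/[NH+]=N/C`, the list of bonds that change, and the level and medium. It saw no geometry, no energy, no bond order.

B: Then start where it started. What do the drawings alone say?

A: With labels the reaction is `[H]/[N:9]=[N:7]\N[N:3](C)[C:1](=C)N>>C=[C:1](N)[N:7](/[NH+]=[N:3]/C)[NH-:9]`. C1 carries a methylene group and an amino group. In the reactant it is bonded to N3, which also bears a methyl group. In the product C1 is bonded to N7. So N3-C1 breaks and C1-N7 forms.

B: And the atom between N3 and N7?

A: One nitrogen, carrying a hydrogen. With C1 that makes a ring of four reacting atoms. In the product that middle nitrogen is drawn with a positive charge and a double bond to N3, and N9 is drawn with a negative charge.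

B: How did the forecaster get from that to a barrier?

A: The forecaster reasoned that a four-membered migration would suffer from poor orbital overlap. It thought the amino lone pair would steady positive character at C1 during the shift, and that this should soften the cost somewhat. It expected a barrier of the sort it associated with four-centre shifts.

B: And the position of the transition state?

A: The forecaster argued that a product with separated charges should lie above the reactant in the gas phase. It inferred that such a step should have a late transition state. It therefore expected the new bond to N7 to be fairly well made, and expected the old bond to N3 to be substantially stretched and the longer of the two.

B: Now the geometry of the saddle point. Where does C1 stand?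

A: The calculation gives C1-N7 at 1.86 Å and N3-C1 at 2.01 Å at the transition state. For reference, the optimised end points have N3-C1 at 1.42 Å at the reactant end of the path and C1-N7 at 1.45 Å at the product end of the path.

B: Lengths are one measure. How far has each bond changed?

A: A convention comes in here: bond orders are Wiberg bond orders in the IAO basis and charges are IAO charges. By that measure, C1-N7 has made 45% of its change in bond order at the transition state, while N3-C1 has made 62% of its change in bond order.

B: And averaged?

A: The calculation finds that on average the two forming and breaking bonds stand at 54% of their change in bond order, with a synchronicity of 0.84 at the transition state.

B: What about N7-N9, drawn double on one side and single on the other?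

A: The calculation shows N7-N9 with a bond order of 1.67 at the transition state.

B: Does charge build up on the nitrogen being left?

A: The calculation puts -0.13 e on N3 at the reactant end of the path and -0.37 e on N3 at the transition state.

B: Then the energies. What do they refer to?

A: The convention is this: unless something else is named, an energy here is an electronic energy at B3LYP-D3(BJ)/def2-SVP in the gas phase, and a barrier is counted from the minimum at the reactant end of the path. The two ends of the path are separated by a reaction energy of 41.1 kcal/mol in electronic energy between the minima at the two ends of the path at B3LYP-D3(BJ)/def2-SVP in the gas phase.

B: And the height of the saddle point?

A: The calculation gives a 66.9 kcal/mol barrier in electronic energy above the minimum at the reactant end of the path at B3LYP-D3(BJ)/def2-SVP in the gas phase. With the other two functionals, the same saddle point gives a barrier in electronic energy above the minimum at the reactant end of the path in the gas phase of 72.3 kcal/mol at M06-2X/def2-TZVP, 71.3 kcal/mol at ωB97M-V/def2-TZVP and 66.9 kcal/mol at B3LYP-D3(BJ)/def2-SVP.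

B: Go through the items one at a time. The bond to N7?

A: On that length, the blind forecast of 1.80 Å for C1-N7 at the transition state came out 0.06 Å too short, which counts as a hit.

B: The bond to N3?

A: There, the forecast of 2.00 Å for N3-C1 came out 0.01 Å too short, which counts as a hit.

B: The position along the path?

A: On the position, the blind forecast that the transition state would be late does not hold: the transition state is central.

B: And the barrier?

A: On the barrier, the blind forecast of 38.0 kcal/mol for the barrier in electronic energy above the minimum at the reactant end of the path at B3LYP-D3(BJ)/def2-SVP in the gas phase came out 28.9 kcal/mol too low. B3LYP-D3(BJ)/def2-SVP puts this step's reaction energy too low: on the same geometries ωB97M-V/def2-TZVP gives +51.7 kcal/mol.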